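Notes to self, starting at the reactant end with nothing changed yet. Two molecules side by side: `CC(=O)[N-:1][N+:7](C)=[CH2:2]` and `CCO[C:4]#[CH:3]`. In the first, N1 carries the formal negative charge and the acetyl group, N7 carries the formal positive charge and a methyl group, and C2 is the methylene end drawn with a double bond to N7. In the second, C4 is the alkyne carbon that bears the ethoxy group and C3 is the terminal alkyne carbon with its hydrogen.

The product is `CCO[C:4]1=[CH:3][N:1](C(C)=O)[N:7](C)[CH2:2]1`, a five-membered ring. Reading the two drawings against each other: C2-C4 forms and N1-C3 forms. C2-N7 drops to a single bond. The triple bond C4-C3 is drawn as a double bond in the ring. N1 and N7 stay bonded throughout, so the ring runs N1, N7, C2, C4, C3 and back to N1. The formal charges on N1 and N7 are gone in the product.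

Questions I want settled as I walk the path. Is there one stage or are there several? Where on the path does the transition state lie? How long are the two new bonds there, and what are their bond orders? How high is the barrier? And where does each new bond pass the midpoint of its own change?

Conventions, so I do not have to look them up again: bond orders are Wiberg bond orders in the IAO basis and charges are IAO charges. For the energies, what follows is electronic energy at B3LYP-D3(BJ)/def2-SVP in the gas phase wherever nothing else is named, with each barrier counted from the complex of the two partners.

Shape of the path: the path has a single stage. That means a single saddle point to locate, and no intermediate to look for between the reactant end and the ring.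

Now the top of the profile. The things to look at are the two contacts, the methylene carbon against the ethoxy-bearing carbon and the amide nitrogen against the terminal carbon. In the calculation, at 29% of the stretch of the path in which the bonds change the electronic energy at B3LYP-D3(BJ)/def2-SVP in the gas phase is 10.9 kcal/mol above the complex of the two partners, with C2-C4 at 2.22 Å (bond order 0.28), N1-C3 at 2.39 Å (0.22). On position, judged by how far the bond changes have come, the transition state is early.

The height of that point is the barrier. The geometry level yields a 10.9 kcal/mol barrier in electronic energy above the complex of the two partners at B3LYP-D3(BJ)/def2-SVP in the gas phase. A single-point energy on the same geometry returns a 14.5 kcal/mol barrier in electronic energy above the complex of the two partners at ωB97M-V/def2-TZVP//B3LYP-D3(BJ)/def2-SVP in the gas phase.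

Next the midpoints of the two new bonds, each taken by itself. For the carbon-carbon bond, C2-C4 reaches half of its change at 41% of the stretch of the path in which the bonds change. For the nitrogen-carbon bond, N1-C3 reaches half of its change at 56% of that stretch.

Finally a point on the product side of the saddle, beyond both midpoints. What to check there is the length and bond order of each ring-closing bond, and where the energy stands against the complex. The computed path shows that at 74% of the stretch of the path in which the bonds change the electronic energy at B3LYP-D3(BJ)/def2-SVP in the gas phase is 19.3 kcal/mol below the complex of the two partners, with C2-C4 at 1.57 Å (bond order 0.91), N1-C3 at 1.93 Å (0.73).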